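As drawn, the reactant `C/[CH:1]=[CH:9]/[CH2:8][O:4]/[CH:3]=[CH:7]/C(N)=O` is a chain in which O4 links two unsaturated fragments. On one side O4 is bonded to the methylene carbon C8, which is joined to C9, and C9 is doubly bonded to C1; C1 carries a methyl group. On the other side O4 is bonded to C3, which is doubly bonded to C7; C7 carries the primary amide group. The product `C[C@@H:1]([CH:9]=[CH2:8])[C@H:7](C(N)=O)[CH:3]=[O:4]` has C7 joined to C1, an aldehyde at C3 and O4, and a terminal vinyl group at C9 and C8.

The bond changes can be read off these two drawings. C7-C1 forms and O4-C8 breaks. C3-O4 rises to a double bond, and C8-C9 rises to a double bond. C7-C3 drops to a single bond, and C9-C1 drops to a single bond. Both ends of the new bond bear a substituent, and in the product C1 and C7 are stereocentres. At the saddle point the reacting atoms form a ring of six atoms, in a boat shape.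

What remains open is a matter of numbers. How high is the barrier of this step, and how does the value depend on the level at which the energy is evaluated? The saddle point and the minima on both sides were optimised at one level only, and each further level is a single point on those geometries. For the convention of what comes next, the level is B3LYP-D3(BJ)/def2-SVP in the gas phase and the energies are given in electronic energy, unless something else is named; a barrier is counted from the reactant at its lowest located minimum.

At the geometry's own level, the optimised structures yield a barrier in electronic energy above the reactant at its lowest located minimum at B3LYP-D3(BJ)/def2-SVP in the gas phase that comes to 29.0 kcal/mol. The full series for this saddle point is as follows: on the geometries optimised at B3LYP-D3(BJ)/def2-SVP, the saddle point's and those of the minima on both sides, the barrier in electronic energy above the reactant at its lowest located minimum in the gas phase comes to 29.0 kcal/mol at B3LYP-D3(BJ)/def2-SVP, 32.8 kcal/mol at B3LYP/6-31G(d), 27.7 kcal/mol at B3LYP-D3(BJ)/6-31G(d), 35.7 kcal/mol at M06-2X/6-311+G(d,p), 33.3 kcal/mol at PBE0-D3(BJ)/def2-SVP and 35.3 kcal/mol at ωB97X-D/def2-TZVP.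

The reaction energy deserves a separate word. At the geometry's own level the calculation gives a reaction energy in electronic energy between the separate, relaxed molecules of the two sides at B3LYP-D3(BJ)/def2-SVP in the gas phase that comes to -11.7 kcal/mol. The single point with the triple-zeta basis set leads to a reaction energy in electronic energy between the separate, relaxed molecules of the two sides at ωB97X-D/def2-TZVP//B3LYP-D3(BJ)/def2-SVP in the gas phase that comes to -11.5 kcal/mol.

The shifts against the geometry's own level come in the same order of levels. In electronic energy in the gas phase, the change from B3LYP-D3(BJ)/def2-SVP to B3LYP/6-31G(d)//B3LYP-D3(BJ)/def2-SVP raises the barrier, counted from the reactant at its lowest located minimum, by 3.8 kcal/mol. In electronic energy in the gas phase, the change from B3LYP-D3(BJ)/def2-SVP to B3LYP-D3(BJ)/6-31G(d)//B3LYP-D3(BJ)/def2-SVP lowers the barrier, counted from the reactant at its lowest located minimum, by 1.3 kcal/mol. In electronic energy in the gas phase, the change from B3LYP-D3(BJ)/def2-SVP to M06-2X/6-311+G(d,p)//B3LYP-D3(BJ)/def2-SVP raises the barrier, counted from the reactant at its lowest located minimum, by 6.7 kcal/mol. In electronic energy in the gas phase, the change from B3LYP-D3(BJ)/def2-SVP to PBE0-D3(BJ)/def2-SVP//B3LYP-D3(BJ)/def2-SVP raises the barrier, counted from the reactant at its lowest located minimum, by 4.2 kcal/mol. In electronic energy in the gas phase, the change from B3LYP-D3(BJ)/def2-SVP to ωB97X-D/def2-TZVP//B3LYP-D3(BJ)/def2-SVP raises the barrier, counted from the reactant at its lowest located minimum, by 6.3 kcal/mol.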